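How close can someone get to this barrier and this transition state with nothing but the structures to go on?

Let me take your question the way the forecaster had to, from the drawing outward. The forecaster saw the structures and the bonds that change, along with the level, the medium and what was asked. It saw no number from the calculation: no energy, no length and no bond order. Here is the step as drawn: `C[C:2]([CH:6]=[CH2:8])=[CH2:5].O=C1C=CC(=O)[CH:1]=[C:4]1Br>>C[C:2]1=[CH:6][CH2:8][C@:4]2(Br)C(=O)C=CC(=O)[C@@H:1]2[CH2:5]1`

As drawn, from left to right, this step is a Diels-Alder reaction.

Partner A is `[CH2:8]=[CH:6][C:2](=[CH2:5])C`, which bears C2, C5, C6 and C8, and partner B is `O=C1C=CC(=O)[C:4](Br)=[CH:1]1`, which bears C1 and C4.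

Now read the drawing slowly. C5 and C8 are the two ends of the carbon chain of partner A, and the methyl group sits on C2. In partner B, C1 and C4 are joined by a double bond inside a ring of six atoms. C4 carries the bromine and C1 carries a hydrogen. Two bonds form, C8-C4 and C5-C1, so a new ring closes through C1, C4, C8, C6, C2 and C5. In the product, C6-C2 has risen to a double bond, while C8-C6, C2-C5 and C4-C1 have dropped to single bonds.

From there the forecaster began to reason. The forecaster reasoned that the two carbonyl groups would pull electrons out of partner B. It expected the bromine on C4 to withdraw further. It expected the methyl-bearing partner A to be electron-rich. The forecaster reasoned that such a pair should react readily. The bromine on C4 should add some cost to the approach.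

For the two new bonds, the forecaster thought that C4 would be the harder carbon to reach because of its bromine. It reasoned that the methyl group on C2 would make C5 the keener attacker, and that C5 would go for the open carbon C1. It expected C5-C1 to be the shorter bond at the transition state, with C8-C4 forming at a longer distance. The forecaster concluded that the transition state should be early, given the energy the step should release.

With that in mind, we can open the calculation. Begin with the geometry of the saddle point, where the six reacting atoms stand in a ring on an exo path.

The optimised structure has C8-C4 measuring 2.38 Å at the transition state, and the forecast of 2.45 Å for C8-C4 turned out 0.07 Å too long, which counts as a hit. At the other forming bond the calculation has C5-C1 measuring 2.13 Å, and the forecast of 2.15 Å for C5-C1 turned out 0.02 Å too long, which counts as a hit. For scale, the path ends with C8-C4 measuring 1.52 Å at the product end of the path and C5-C1 measuring 1.55 Å.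

A second measure of progress is the bond order. The charges are IAO charges and the bond orders are of Wiberg's kind, in the IAO basis, at B3LYP-D3(BJ)/def2-SVP. Across the forming bonds the structure carries a C8-C4 bond order of 0.28 at the transition state and a C5-C1 bond order of 0.42. Inside partner A, the carbon chain has a C6-C2 bond order of 1.35, a C8-C6 bond order of 1.53 and a C2-C5 bond order of 1.42. The old double bond of partner B shows a C4-C1 bond order of 1.38. Counted as a share of the whole journey, C8-C4 has made 28% of its change in bond order, and C5-C1 has made 43% of its change in bond order. On average the two forming bonds stand at 36% of their change in bond order.

So where does the transition state stand on the path? The blind forecast that the transition state would be early holds: the transition state is early. The path has a single stage.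

That leaves the energy, which I held back until the geometry was clear. What follows is electronic energy at ωB97M-V/def2-TZVP on geometries from B3LYP-D3(BJ)/def2-SVP in the gas phase, with each barrier counted from the separated molecules, wherever nothing else is named. Over the whole step, the calculation finds a reaction energy of -47.4 kcal/mol at ωB97M-V/def2-TZVP//B3LYP-D3(BJ)/def2-SVP in the gas phase, in electronic energy, between the separate, relaxed molecules of the two sides.

How high is the pass on the way there? To reach the transition state, partner A pays an electronic distortion energy of partner A of 22.1 kcal/mol at B3LYP-D3(BJ)/def2-SVP in the gas phase. Partner B pays an electronic distortion energy of partner B of 12.0 kcal/mol at B3LYP-D3(BJ)/def2-SVP in the gas phase. Set against these stands an electronic interaction energy of -24.1 kcal/mol between the two distorted partners at the transition state at B3LYP-D3(BJ)/def2-SVP in the gas phase. A first figure for the climb is a barrier of 9.9 kcal/mol at B3LYP-D3(BJ)/def2-SVP in the gas phase, in electronic energy, above the separated molecules. The reference figure is a barrier of 16.5 kcal/mol at ωB97M-V/def2-TZVP//B3LYP-D3(BJ)/def2-SVP in the gas phase, in electronic energy, above the separated molecules, and the blind forecast of 15.0 kcal/mol for the barrier in electronic energy above the separated molecules at ωB97M-V/def2-TZVP//B3LYP-D3(BJ)/def2-SVP in the gas phase turned out 1.5 kcal/mol too low, which counts as a hit.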